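What sits on and around the reacting atoms? The drawing holds the answer: `C1CSc2c(sc3c2cc([c:2]c3)OC[CH:1]=[CH2:5])C(=O)NC1>>C1(=O)NCCCSc2c1sc1c[c:2]3[C@@H:1]([CH2:5])COc3cc21`. In the reactant, C2 is a carbon of the six-membered ring and carries the open valence. One neighbour of C2 in that ring bears a hydrogen; the other bears an oxygen. This oxygen is joined to a methylene group, and that methylene group is joined to C1. C1 carries one hydrogen and is the inner carbon of the double bond, while C5 is its terminal methylene end. The amide group and the two sulfur atoms sit on neither C1 nor C2.

The reaction is a five-membered ring closure by an aryl radical onto an allyl group.

Which bonds have to change? C1-C2 is the one new bond. C5-C1 becomes single, and in the product the open valence is drawn on C5. Nothing has to break. Two things stay open in the drawing: how the atoms stand at the transition state, and what it costs to reach it.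

What does the double bond measure at the outset of the comparison? The optimised reactant has C5-C1 at 1.32 Å at the start of the path. How far apart are C1 and C2 in the transition structure, and how long is C5-C1 there? The computation yields C1-C2 at 2.32 Å at the transition state and a C5-C1 distance of 1.34 Å at the transition state. And in the product? That structure shows a C1-C2 length of 1.52 Å at the product end and a C5-C1 distance of 1.48 Å in the path's last minimum.

How large is the barrier? For the energies, barriers count from the path's first minimum, as gas-phase free energy (low modes after Grimme, at 298 K and 1 atm). Both geometries and energies come from a neural network potential named OrbMol v2. The calculation gives this step a 2.8 kcal/mol barrier. Where does the product lie in energy? The step comes with a -33.6 kcal/mol reaction energy, between the path's two minima. The path was traced from one initial conformer. The potential imitates ωB97M-V with def2-TZVPD.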